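Student: How high is the barrier for this ring closure, and how far does the number differ from one level of theory to another?

Tutor: Begin with the drawing: `CCC(=O)[N-:2][N+:3](C)=[CH2:1].OC[C:4]#[CH:8]>>CCC(=O)[N:2]1[N:3](C)[CH2:1][C:4](CO)=[CH:8]1`. On the left, C1 is a bare methylene end, doubly bonded to N3. N3 carries a methyl group and the positive charge. Its neighbour N2 carries the negative charge and a propanoyl group. In the second molecule, C8 is the alkyne carbon that bears a hydrogen, and C4 is the alkyne carbon that bears the hydroxymethyl group.

Now compare the two sides. Two bonds form, C1-C4 and N2-C8, and a five-membered ring closes. C1-N3 drops to a single bond, and the triple bond C4-C8 appears as a double bond in the ring. As drawn, from left to right, this step is a 1,3-dipolar cycloaddition of an azomethine imine to an alkyne.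

The saddle point and the minima on both sides were optimised at B3LYP-D3(BJ)/def2-SVP. Every other level here is a single point on those geometries. How high is the saddle point, and how much energy separates the two sides? Unless the sentence names something else, read every energy as electronic energy at B3LYP-D3(BJ)/def2-SVP in the gas phase and every barrier as measured from the separated molecules. For this step, the calculation gives a 7.7 kcal/mol barrier at B3LYP-D3(BJ)/def2-SVP in the gas phase, in electronic energy, above the separated molecules. The two sides of the reaction are separated by a reaction energy of -67.2 kcal/mol at B3LYP-D3(BJ)/def2-SVP in the gas phase, in electronic energy, between the separate, relaxed molecules of the two sides.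

Keep the functional and change the basis set, and you reach B3LYP-D3(BJ)/def2-TZVP. What are the two numbers there? The saddle point now stands at a 10.8 kcal/mol barrier at B3LYP-D3(BJ)/def2-TZVP//B3LYP-D3(BJ)/def2-SVP in the gas phase, in electronic energy, above the separated molecules. For the whole step, there is a reaction energy of -58.9 kcal/mol at B3LYP-D3(BJ)/def2-TZVP//B3LYP-D3(BJ)/def2-SVP in the gas phase, in electronic energy, between the separate, relaxed molecules of the two sides. From B3LYP-D3(BJ)/def2-SVP to B3LYP-D3(BJ)/def2-TZVP//B3LYP-D3(BJ)/def2-SVP the barrier, counted from the separated molecules, rises by 3.1 kcal/mol; both barriers are in electronic energy in the gas phase.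

Now change both functional and basis set. What comes out? On those same geometries, the calculation yields a 12.0 kcal/mol barrier at ωB97X-D/6-311+G(d,p)//B3LYP-D3(BJ)/def2-SVP in the gas phase, in electronic energy, above the separated molecules. For the whole step, it yields a reaction energy of -66.8 kcal/mol at ωB97X-D/6-311+G(d,p)//B3LYP-D3(BJ)/def2-SVP in the gas phase, in electronic energy, between the separate, relaxed molecules of the two sides. From B3LYP-D3(BJ)/def2-SVP to ωB97X-D/6-311+G(d,p)//B3LYP-D3(BJ)/def2-SVP the barrier, counted from the separated molecules, rises by 4.3 kcal/mol; both barriers are in electronic energy in the gas phase.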